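`C[Si](C)(C)[N:7]=[N+:2]=[N-:4].C[C:8]1=[CH:3]C1`

Ring of reacting atoms at the saddle point: five atoms, N7, N2, N4, C8 and C3, in `C[Si](C)(C)[N:7]=[N+:2]=[N-:4].C[C:8]1=[CH:3]C1>>C[Si](C)(C)[N:7]1[N:2]=[N:4][C@@:8]2(C)C[C@@H:3]12`.

The step drawn here, read from left to right, is a 1,3-dipolar cycloaddition of an azide to an alkene.

Start with the azide. Its silicon carries three methyl groups and one nitrogen, N7. From N7 the chain runs on to N2 and ends at N4, with a double bond drawn between each neighbouring pair. Formal charges as drawn: plus on N2, minus on N4, none on N7. So the silyl group sits on one end of the chain, and the other end, N4, is bonded to N2 alone.

The alkene partner is a cyclopropene: a three-membered carbon ring whose double bond joins C8 and C3. C8 carries a methyl group, C3 carries one hydrogen, and the third ring carbon is a methylene bonded to both.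

Now the changes. Two bonds form: N7-C3 and N4-C8. Mind the pairing: the nitrogen with the silyl group bonds to the carbon with the hydrogen, and the bare end of the chain bonds to the carbon with the methyl group. N7-N2 drops to a single bond. C3-C8 drops to a single bond as well, and the three-membered ring stays closed. N2-N4 is drawn as a double bond on both sides of the arrow.

New in the product is a ring of three nitrogens and two carbons, closed by those two new bonds and sharing C3-C8 with the three-membered ring. N7 now bears silicon, N2 and C3. N4 bears N2 and C8, and the formal charges are gone. C8 bears N4, the methyl group, C3 and the methylene carbon; C3 bears N7, its hydrogen, C8 and the methylene carbon. Both are drawn as stereocentres.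

Both barriers count from the separated molecules, at B3LYP-D3(BJ)/def2-SVP, with geometries and harmonic frequencies of that level, as ideal gases at 298.15 K and 1 atm each; in this class two molecules meet at the saddle point. A Gibbs free energy of activation adds to the electronic barrier the changes in zero-point energy, thermal enthalpy and, times minus the temperature, entropy. This reaction's barrier: 12.4 kcal/mol in electronic energy, 26.0 kcal/mol in free energy; the correction is +13.6 kcal/mol. The entropy term alone comes to +13.2 kcal/mol: at the saddle point two molecules move as one unit, and free motion has turned into vibration. 470 reactions counted for the class: a median correction of +13.9 kcal/mol, four in five between +12.9 kcal/mol and +15.1 kcal/mol; here it lies inside that range. Adding 13.9 kcal/mol to the electronic barrier of each of these reactions gave the one in free energy to within 1.2 kcal/mol in at least four cases in five: the margin to keep. Here: 12.4 kcal/mol plus 13.9 kcal/mol makes 26.3 kcal/mol, against 26.0 kcal/mol computed: 0.3 kcal/mol apart, inside the margin.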